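As drawn, `C=[CH:8]C` carries on C8 a methyl group, a terminal methylene joined by the double bond, and the hydrogen H8. Its partner `C[C:9](=O)[N:3](O)O` has a carbonyl carbon C9 that bears a methyl group and the doubly bonded oxygen, and C9 is joined to the nitrogen N3, which holds two hydroxyl groups. The products are `C=[C:8](C)[C:9](C)=O` and `O[NH:3]O`.

Which bonds must change? C9-C8 forms and N3-H8 forms. C8-H8 breaks and N3-C9 breaks. The four reacting atoms C8, H8, N3 and C9 close a ring of four atoms at the transition state.

What would one expect from these structures alone? The forecaster reasoned that a closed-shell exchange of two single bonds across four atoms should be costly. It reasoned that the hydrogen would have to bridge two centres at an acute angle, and that the vinylic bond to H8 should be among the harder ones to break. The methyl group on C8 was expected to give scant help. The forecaster thought that the two hydroxyl groups on N3 should make the nitrogen leave with greater ease than an ordinary amino group would. From this the forecaster expected a very high barrier that should still be passable.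

On the sequence, the forecaster pictured the light hydrogen shifting toward N3 while the bond from N3 to C9 would still be largely whole. It reasoned that C8 would then take on carbanion-like character and attack C9, and that the nitrogen would be released only afterwards. The forecaster judged that the transition state should be late, because the hardest bond to break is the one to hydrogen and the conjugation of the product would come at the end. It also expected two stages, a hydrogen transfer and then a separate cleavage at nitrogen.

Before any value is read, two conventions are needed. For the energies, the level is B3LYP-D3(BJ)/def2-SVP in the gas phase and the energies are given in electronic energy, unless something else is named; a barrier is counted from the complex of the two partners. For the bonds, bond orders are Wiberg bond orders in the IAO basis.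

How high is the climb? The calculation finds a barrier of 59.6 kcal/mol in electronic energy above the complex of the two partners at B3LYP-D3(BJ)/def2-SVP in the gas phase. A single-point refinement on the same geometry yields a barrier of 63.9 kcal/mol in electronic energy above the complex of the two partners at ωB97M-V/def2-TZVP//B3LYP-D3(BJ)/def2-SVP in the gas phase. The blind forecast of 56.0 kcal/mol for the barrier in electronic energy above the complex of the two partners at B3LYP-D3(BJ)/def2-SVP in the gas phase was 3.6 kcal/mol too low.

Where do the four atoms of the ring stand at the top? The thing to look at is the hydrogen between C8 and N3, and the distance between the two carbons: 41% into the stretch of the path in which the bonds change, the electronic energy at B3LYP-D3(BJ)/def2-SVP in the gas phase stands at 59.6 kcal/mol above the complex of the two partners; C9-C8 is 1.97 Å long (bond order 0.47), N3-H8 is 1.29 Å long (0.44), C8-H8 is 1.41 Å long (0.37), N3-C9 is 1.62 Å long (0.74).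

Where on the path does this summit lie? In the computed path the transition state lies at 41% of the stretch of the path in which the bonds change. On its position, the blind forecast that the transition state would be late does not hold: judged by how far the bond changes have come, the transition state is central.

What remains to be done beyond the summit? The place to watch now is the link between nitrogen and the carbonyl carbon: 75% into the stretch of the path in which the bonds change, the electronic energy at B3LYP-D3(BJ)/def2-SVP in the gas phase stands at 10.6 kcal/mol above the complex of the two partners; C9-C8 is 1.57 Å long (bond order 0.94), N3-H8 is 1.02 Å long (0.87), C8-H8 is 2.46 Å long (0.00), N3-C9 is 1.81 Å long (0.50).

Do the bonds change one after the other? For the two bonds that break, C8-H8 reaches half of its change at 39% of the stretch of the path in which the bonds change, whereas N3-C9 reaches half of its change at 64% of that stretch. The sequence of these two: the blind forecast that C8-H8 would change before N3-C9 along the path holds: along the path C8-H8 changes before N3-C9.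

And how many stages has the path? The forecast that the path would run in two stages does not hold: the path has a single stage.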